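Let us begin with what the forecaster has on the board and what it lacks. It has the two drawn structures, `C/[C:5](=[N:7]\O)[CH:8](N)[OH:2]` on the left and `CC1(O)C(N)N1O` on the right, the list of bonds that change, and the method. It has no energy, no distance and no bond order from the calculation.

We read the drawings for ourselves. In the reactant the hydroxyl oxygen O2 sits on C8, the carbon that also bears the amino group. Next to C8 is C5, which carries the methyl group and is doubly bonded to N7, and N7 carries its own hydroxyl group. In the product O2 stands on C5, and C5, N7 and C8 make a ring of three atoms. C8-O2 breaks, C5-O2 forms, C8-N7 forms, and C5-N7 drops to a single bond.

Now the forecast. The forecaster pictured the oxygen as a bridge over both carbons during its shift. It reasoned that both distances to the oxygen would be stretched beyond those of an ordinary single bond. The forecaster thought the product would lie above the reactant in energy, since a small ring would be bought with a double bond. It inferred that the transition state should then look like the product, and that the forming bond to oxygen should be the tighter of the two. The forecaster judged that the amino group on C8 and the hydroxyl group on N7 would give some help against the cost of bending the framework without outside assistance. It concluded that the climb should be the kind that goes with unassisted shifts of this sort.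

We turn to the optimised saddle point, where the reacting atoms form a ring of four atoms. We take the arriving end of the oxygen and find C5-O2 measuring 1.66 Å at the transition state. The forecast of 1.85 Å for C5-O2 was 0.19 Å too long. At the departing end, the geometry has C8-O2 measuring 2.24 Å. For this second distance, the forecast of 2.00 Å for C8-O2 was 0.24 Å too short.

The ring closure is the third contact, and there we see C8-N7 measuring 2.25 Å.

How far has each bond come? A word on definitions: charges are IAO charges and bond orders are Wiberg bond orders in the IAO basis, at B3LYP-D3(BJ)/def2-SVP. Going bond by bond, C8-O2 stands at 85% of its change in bond order at the transition state, and C5-O2 stands at 57% of its change in bond order. As for the nitrogen, C8-N7 stands at 13% of its change in bond order. Over the set, the three forming and breaking bonds have made 52% of their change in bond order on average. On where the saddle point lies along the path: the blind forecast that the transition state would be late does not hold: the transition state is central.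

That leaves the height. Our convention: barriers are counted from the minimum at the reactant end of the path; unless something else is named they are given in electronic energy, in the gas phase, at ωB97M-V/def2-TZVP//B3LYP-D3(BJ)/def2-SVP. The two ends of the path are separated by a reaction energy of 18.5 kcal/mol in electronic energy between the minima at the two ends of the path at ωB97M-V/def2-TZVP//B3LYP-D3(BJ)/def2-SVP in the gas phase. The climb itself comes out as a barrier of 61.8 kcal/mol in electronic energy above the minimum at the reactant end of the path at ωB97M-V/def2-TZVP//B3LYP-D3(BJ)/def2-SVP in the gas phase. Against that figure, the blind forecast of 58.0 kcal/mol for the barrier in electronic energy above the minimum at the reactant end of the path at ωB97M-V/def2-TZVP//B3LYP-D3(BJ)/def2-SVP in the gas phase was 3.8 kcal/mol too low.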